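A: Read the drawn structures. The reactant `C[CH:5]1N[C:2](N)=[N:7][C:6]1=O` is a five-membered ring in which C5 carries a methyl group and a hydrogen and is bonded to the ring nitrogen and to the carbonyl carbon C6. C2 bears the amino group, and N7 sits between C2 and C6.

B: And the product?

A: In `C[CH:5]1N[C:2]1(N)[N:7]=[C:6]=O` a three-membered ring holds C5, C2 and the ring nitrogen, and N7 is part of an isocyanate group. C5-C2 forms and C5-C6 breaks. The reacting atoms C5, C2, N7 and C6 make a ring of four.

B: What is the one change?

A: The hydrogen on C5 is replaced by a second methyl group, which gives `C[C:5]1(C)N[C:2](N)=[N:7][C:6]1=O`. The varied group sits directly on the atom that exchanges one bond for another.

B: What would one expect from that alone?

A: The forecaster pictured C5 as a migrating centre that would be electron deficient between its two partners. It reasoned that an added methyl group should donate density and stabilise that centre. It also thought that two substituents on C5 would compress the inner angle there and should prepare the carbon for closing the small ring. The forecaster judged that the methyl member would have the lower barrier by a small but clear margin.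

B: Before any energy, the conventions.

A: For everything below, unless something else is named, an energy here is an electronic energy at B3LYP-D3/TZVP in the gas phase, and a barrier is counted from the reactant as the data set optimised it on its own. The energies are the RGD1 data set's own, at B3LYP-D3/TZVP; the set assigned each saddle point to its reaction with a trained classifier and reports no path followed from any of them at a DFT level; bond orders and charges are ours, at B3LYP-D3(BJ)/def2-SVP on the data set's geometries.

B: Now the two barriers.

A: The calculation gives a plain difference: the barrier in electronic energy at B3LYP-D3/TZVP in the gas phase (above the reactant as the data set optimised it on its own) of the methyl member lies 1.6 kcal/mol above that of the hydrogen member. On which member lies below: the blind forecast that the methyl member would have the lower barrier does not hold: the barrier in electronic energy at B3LYP-D3/TZVP in the gas phase (above the reactant as the data set optimised it on its own) for the methyl member, 78.4 kcal/mol, is higher than that for the hydrogen member, 76.8 kcal/mol. On the size of the gap: the blind forecast of 2.0 kcal/mol for the gap by which the methyl member would lie below the other, both barriers taken in electronic energy at B3LYP-D3/TZVP in the gas phase (above the reactant as the data set optimised it on its own), came out 3.6 kcal/mol too large.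

B: Then the saddle points. The group stands on C5. Which bond do you ask about?

A: C5-C6, the one that breaks. The calculation finds that C5-C6 at the transition state of the hydrogen member, 2.47 Å, is longer than that bond at the transition state of the methyl member, 2.41 Å.

B: And the forming bond beside it?

A: Within each member, C5-C2 at the transition state of the hydrogen member, 1.98 Å, is shorter than C5-C6, 2.47 Å, and C5-C6 at the transition state of the methyl member, 2.41 Å, is longer than C5-C2, 1.96 Å.

B: Lengths alone say nothing about how much of its change each bond has made.

A: For that, bond orders are Wiberg bond orders in the IAO basis and charges are IAO charges, at B3LYP-D3(BJ)/def2-SVP on the data set's geometries. By those bond orders, at the transition state of the hydrogen member, C5-C2 is less advanced than C5-C6, and at the transition state of the methyl member, C5-C6 is further along than C5-C2.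

B: The forecaster's argument turned on the charge at C5. What sits there?

A: The calculation finds that the charge on C5 at the transition state of the hydrogen member, -0.26 e, is more negative than that at the transition state of the methyl member, -0.08 e. Both charges are negative, so by this measure the forecaster's guess of an electron-deficient C5 does not hold.

B: What is alike in the two?

A: According to the calculation, the two members are about the same in the C5-C2 distance, the charge on C6 and the charge on C2, all at the transition state. On the position of the saddle point, the transition state is late in both members.

B: And the energy of the product side?

A: The calculation finds that the reaction energy in electronic energy at B3LYP-D3/TZVP in the gas phase (between the molecules of the two sides, each as the data set optimised it on its own) for the methyl member, 37.5 kcal/mol, is higher than that for the hydrogen member, 35.4 kcal/mol.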